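How high is the barrier for turning this amide, and what does the rest of the molecule do on the way over? Start with the drawing: `O=C(CCCCC[CH2:6][C:4]([NH:3][c:1]1c(F)cnc(=O)[nH:5]1)=[O:7])NO`. OrbMol v2 (a neural network potential) supplied both energies and geometries. Reading from the left, a hydroxamic acid sits at the end of a chain of methylene groups, and the last of those, C6, is bonded to the carbonyl carbon C4, which carries O7. C4 is bonded to N3, and N3 carries H3 and the ring carbon C1. The ring is six-membered with two nitrogens in it: C1 is bonded to N5, which carries H5, and the ring also holds a second carbonyl and, on the carbon at the other side of C1, a fluorine. The motion is a turn about the bond from carbon to nitrogen in an N-aryl amide. The turning bond has the chain on its carbon end and the ring on its nitrogen end, and N5 with its H5 sits one bond beyond C1.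

Notes to self on what the drawing leaves open. Which atoms change sides of the carbonyl? What shape does N3 take at the top? What becomes of the contact between H5 and O7? Does the ring stay put on N3, and does the chain stay put on C4?

Taking these in order. C1 and H3 trade places: C1 is on the side of O7 in the form it leaves, H3 in the form it reaches. At the transition state C1 and H3 straddle the carbonyl plane and lean toward O7. At the transition state the dihedral angle O7-C4-N3-H3 comes to 70°; it is about 180° in the form it leaves and about 15° in the form it reaches. At the transition state the dihedral angle O7-C4-N3-C1 comes to -69°; it is about -5° in the form it leaves and about -170° in the form it reaches.

Now N3 and the bonds around it. At the saddle point C4-N3 measures 1.47 Å; it is 1.39 Å in the form it leaves and 1.40 Å in the form it reaches. At the saddle point the angle sum at N3 comes to about 345°; it is 360° in the form it leaves and 360° in the form it reaches. C4-O7 passes from 1.21 Å through 1.19 Å at the saddle point to 1.21 Å.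

Then the contact. H5···O7 moves from 2.0 Å in the form it leaves to 2.9 Å at the transition state and to 3.9 Å in the form it reaches.

And the two neighbours. A turn about N3-C1 comes with the motion, and the tilt about N3-C1, counted from flat, moves from about 0° through about 25° in the transition state to about 40°. The group joined through C6-C4 turns as well.

Now the numbers I came for. Numbers mean gas-phase electronic energy, counted from the first minimum, if nothing else is said. The turn crosses a saddle point 17.3 kcal/mol above the start in electronic energy and carries a barrier of 16.3 kcal/mol in free energy (298 K, one atmosphere, low modes after Grimme). The path was followed from a single initial conformer. The end lies 7.5 kcal/mol above the start in electronic energy, and the free energy of the step at 298 K comes to 7.5 kcal/mol. OrbMol v2 approximates ωB97M-V in def2-TZVPD. The step also has a return barrier of 9.8 kcal/mol in electronic energy. Only one of the two ways over the top was calculated.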